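Start with the groups on the reacting atoms. The diene `CO[c:5]1[cH:7][cH:2][cH:8]o1` is a furan, a ring of five atoms as drawn, with a methoxy group on C5 and the ring oxygen joining C5 to C8. C8, C2 and C7 each carry only a hydrogen. The alkene `C/[CH:9]=[CH:6]\C#N` has a cyano group on C6 and a methyl group on C9, and the two groups stand cis across the double bond.

With labels the step is `CO[c:5]1o[cH:8][cH:2][cH:7]1.C/[CH:9]=[CH:6]\C#N>>CO[C@@:5]12O[C@@H:8]([CH:2]=[CH:7]1)[C@@H:9](C)[C@H:6]2C#N`. Two new bonds appear: C5-C6 forms, which puts the carbon with the methoxy group next to the carbon with the cyano group, and C8-C9 forms, which joins the unsubstituted furan carbon to the carbon with the methyl group. Within the old furan, C5-C7 drops to a single bond and C2-C8 drops to a single bond, while C7-C2 rises to a double bond. The alkene bond C6-C9 drops to a single bond. The product `CO[C@:5]12[CH:7]=[CH:2][C@H:8](O1)[C@@H:9](C)[C@H:6]2C#N` keeps the furan oxygen as a bridge between C5 and C8. At the saddle point the reacting atoms form a ring of six atoms, and the approach is endo.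

The saddle point and the minima on both sides were optimised at B3LYP-D3(BJ)/def2-SVP in the gas phase; the other levels are single points on those geometries. Before any energy, the convention: unless something else is named, an energy here is an electronic energy at B3LYP-D3(BJ)/def2-SVP in the gas phase, and a barrier is counted from the separated molecules.

How high is the climb, and what does the product give back? For the geometry's own level the calculation finds a barrier in electronic energy above the separated molecules at B3LYP-D3(BJ)/def2-SVP in the gas phase that comes to 13.6 kcal/mol. Across the step it yields a reaction energy in electronic energy between the separate, relaxed molecules of the two sides at B3LYP-D3(BJ)/def2-SVP in the gas phase that comes to -10.3 kcal/mol.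

What comes out when the basis set is changed and the rest of the name stays? The single points give a barrier in electronic energy above the separated molecules at B3LYP-D3(BJ)/6-31G(d)//B3LYP-D3(BJ)/def2-SVP in the gas phase that comes to 12.5 kcal/mol. Alongside it stands a reaction energy in electronic energy between the separate, relaxed molecules of the two sides at B3LYP-D3(BJ)/6-31G(d)//B3LYP-D3(BJ)/def2-SVP in the gas phase that comes to -12.5 kcal/mol.

And what does the remaining level say, where both parts of the name differ? Here the result is a barrier in electronic energy above the separated molecules at M06-2X/6-311+G(d,p)//B3LYP-D3(BJ)/def2-SVP in the gas phase that comes to 15.3 kcal/mol. The energy of the step comes out as a reaction energy in electronic energy between the separate, relaxed molecules of the two sides at M06-2X/6-311+G(d,p)//B3LYP-D3(BJ)/def2-SVP in the gas phase that comes to -15.0 kcal/mol. As for the shift in the barrier, set against B3LYP-D3(BJ)/def2-SVP, M06-2X/6-311+G(d,p)//B3LYP-D3(BJ)/def2-SVP raises the barrier, counted from the separated molecules, by 1.8 kcal/mol, both in electronic energy in the gas phase.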